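In `O=[C:6]=[CH:4]F.CO[C:1](OC)=[CH2:3]>>CO[C:1]1(OC)[C:6](=O)[C@@H:4](F)[CH2:3]1` two bonds have to be made, C4-C3 and C6-C1, and no bond breaks: C4-C6 drops to a single bond and C1-C3 drops to a single bond. The partner `O=[C:6]=[CH:4]F` is a ketene. Its carbon C6 is joined to the oxygen by one double bond and to C4 by another, and C4 bears the fluorine and one hydrogen. The other partner, `[CH2:3]=[C:1](OC)OC`, is a ketene acetal: C1 bears two methoxy groups and is joined by a double bond to C3, a methylene end.

Counting neighbours gives the change at each carbon. C6 starts with two neighbours, the oxygen and C4, and ends with three, C1 being the new one. C4 starts with three, C6, the fluorine and the hydrogen, and ends with four, the new one being C3. C1 starts with three and ends with four, the new one being C6. C3 also starts with three and ends with four, the new one being C4.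

The product, `CO[C:1]1(OC)[CH2:3][C@H:4](F)[C:6]1=O`, is a cyclobutanone: a four-membered ring of carbon atoms running C1, C6, C4, C3 and back to C1. The ketone carbon C6 stands between C1, which bears the two methoxy groups, and C4, which bears the fluorine, while the methylene carbon C3 closes the ring between C4 and C1. Two ring atoms come from each partner, C6 and C4 from the ketene, C1 and C3 from the ketene acetal. The carbon-oxygen double bond at C6 remains in the product, as do both methoxy groups on C1 and the fluorine on C4. Every atom of both partners ends up in the product, so nothing leaves. C4 is a stereocentre in the product, and the structure as drawn shows one of its two mirror forms. How high is the barrier on the way to this ring?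

Each number in a solvent rests on single points at the gas-phase geometries, in electronic energy at B3LYP-D3(BJ)/def2-SVP, and is set against the gas phase; the barrier is counted from the complex of the two partners; up to 0.5 kcal/mol counts as about the same. The calculation finds a barrier of 21.1 kcal/mol in the gas phase. Acetonitrile lowers the barrier by 3.3 kcal/mol in the conductor-like model and lowers it by 3.3 kcal/mol in SMD. Toluene lowers the barrier by 1.7 kcal/mol in the conductor-like model and lowers it by 1.6 kcal/mol in SMD. Acetonitrile leaves the barrier 1.6 kcal/mol below where toluene leaves it, both in the conductor-like model. Charges are IAO charges. The labelled atoms are the carbons C1 and C3 of the ketene acetal's double bond and the carbons C4 and C6 of the ketene's carbon-carbon double bond, where C4-C3 and C6-C1 form and where C4-C6 and C1-C3 each drop to a single bond. Signs aside, the labelled atoms bear 0.34 e less charge at the transition state than at the reactant end of the path. In every 100 steps computed alike whose labelled atoms bear over 0.10 e less charge, signs aside, at the transition state, acetonitrile in the conductor-like model lowers the barrier in 31, raises it in 32 and leaves it about the same in 37: this step belongs to the 31 with the lower barrier; in SMD acetonitrile lowers this step's barrier.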